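Bonds to make and break in `[CH:5]#[N+:7][S-:8].C[C:6](c1cccnc1)=[CH2:3]>>C[C@:6]1(c2cccnc2)[CH:5]=[N:7][S:8][CH2:3]1`: C5-C6 forms, and S8-C3 forms. No bond on the left comes apart completely. C6-C3 drops to a single bond, and C5-N7 is drawn triple on the left and double on the right.

Reading the structures: the left partner is a chain of three atoms, C5, N7 and S8, with a formal plus on N7 and a formal minus on S8. The right partner is an alkene. C3 is a bare methylene end, and C6 carries a methyl group and a pyridine ring. In the product, C5 is tied to C6 and S8 to C3, so a ring of five atoms closes: C6, C5, N7, S8 and C3. C5 keeps its hydrogen, and C6 ends up with four different groups on it.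

As drawn, from left to right, this step is a 1,3-dipolar cycloaddition of a nitrile sulfide to an alkene.

The saddle point and the minima on both sides were optimised at B3LYP-D3(BJ)/def2-SVP, and every other level here is a single point on those geometries. What is open: how high is the barrier, how much energy separates the two sides, and how far do those numbers differ from level to level?

Energies are given in electronic energy at B3LYP-D3(BJ)/def2-SVP in the gas phase, unless something else is named, and a barrier is counted from the separated molecules.

Start with the geometry's own level. The calculation gives a 4.6 kcal/mol barrier in electronic energy above the separated molecules at B3LYP-D3(BJ)/def2-SVP in the gas phase. For the two sides of the step there is a reaction energy in electronic energy between the separate, relaxed molecules of the two sides at B3LYP-D3(BJ)/def2-SVP in the gas phase that comes to -42.2 kcal/mol.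

Next, take the dispersion term away and keep the basis set. Here the step has a 13.2 kcal/mol barrier in electronic energy above the separated molecules at B3LYP/def2-SVP//B3LYP-D3(BJ)/def2-SVP in the gas phase. Its two sides come with a reaction energy in electronic energy between the separate, relaxed molecules of the two sides at B3LYP/def2-SVP//B3LYP-D3(BJ)/def2-SVP in the gas phase that comes to -33.8 kcal/mol. What does the dispersion term do to the barrier? At B3LYP-D3(BJ)/def2-SVP, in electronic energy, the D3(BJ) dispersion term lowers the barrier, counted from the separated molecules, by 8.6 kcal/mol.

Now put the dispersion term back and change the basis set instead. Single points there yield a 4.4 kcal/mol barrier in electronic energy above the separated molecules at B3LYP-D3(BJ)/6-31G(d)//B3LYP-D3(BJ)/def2-SVP in the gas phase. For the two sides, the entry is a reaction energy in electronic energy between the separate, relaxed molecules of the two sides at B3LYP-D3(BJ)/6-31G(d)//B3LYP-D3(BJ)/def2-SVP in the gas phase that comes to -44.4 kcal/mol. How far apart are the two basis sets on the barrier? Going from B3LYP-D3(BJ)/def2-SVP to B3LYP-D3(BJ)/6-31G(d)//B3LYP-D3(BJ)/def2-SVP, in electronic energy in the gas phase, moves the barrier, counted from the separated molecules, by 0.2 kcal/mol, which counts as about the same.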